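The bonds that have to be made and broken carry their atom labels in the reaction as drawn: `CCC[C@@H:2]([CH3:9])[Se@@:5](C)=[O:1]>>CCC[CH:2]=[CH2:9].C[Se:5][OH:1]`. As drawn, from left to right, this step is a selenoxide syn elimination. H9-O1 forms, H9-C9 and C2-Se5 break, and C9-C2 rises to a double bond. The reactant, `CCC[C@@H:2]([CH3:9])[Se@@:5](C)=[O:1]`, is a single open-chain molecule with no formal charge on any atom as drawn. Its selenium, Se5, carries three groups: a methyl group, the oxygen O1, drawn with a double bond, and the secondary carbon C2. C2 carries a hydrogen, a propyl group, the selenium and the carbon C9. C9 is a methyl carbon, and one of its three hydrogens is the named H9. Both C2 and Se5 are drawn as stereocentres with a defined configuration. O1 and H9 are not bonded to each other in the reactant. The atoms that take part form a chain: H9 is joined to C9, C9 to C2, C2 to Se5, and Se5 to O1. The propyl group and the methyl group on selenium keep all their bonds as drawn. The step gives two molecules. One is the alkene `[CH2:9]=[CH:2]CCC`, in which C2 now bears a hydrogen and the propyl group, and C9 is a methylene end. The other is `C[Se:5][OH:1]`, in which O1 now bears the former H9 and is drawn with a single bond to selenium, and Se5 retains its methyl group.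

Gas phase, electronic energies, barriers from the reactant at its lowest located minimum; the geometries come from B3LYP-D3(BJ)/def2-SVP. +0.5 kcal/mol: by so much this step's barrier moves from B3LYP/def2-SVP, 17.6 kcal/mol, to B3LYP-D3(BJ)/def2-SVP, 18.1 kcal/mol. That move has a median of +0.6 kcal/mol in its class (35 steps computed alike) and runs from -0.1 kcal/mol to +0.9 kcal/mol in eight of ten: this step lies inside that span. A next step of this class computed alike: its barrier at B3LYP/def2-SVP plus the class's median, give or take 0.7 kcal/mol, is what to expect at B3LYP-D3(BJ)/def2-SVP: it held in eight of ten or more of these steps. On this step itself 17.6 kcal/mol with the median added gives 18.2 kcal/mol, 0.1 kcal/mol from the 18.1 kcal/mol at B3LYP-D3(BJ)/def2-SVP: within that allowance; without the median added the miss is 0.5 kcal/mol; this step is itself among the 35 steps counted. With the geometries unchanged, a better level, ωB97M-V/def2-TZVP, gives this step a barrier of 25.2 kcal/mol.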